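`CN(C)C(=O)[C@@:9](C)([CH3:8])[Se@@:6](C)=[O:1]`

Which bonds have to be made and broken among H8, O1, C8, C9 and Se6 in `CN(C)C(=O)[C@@:9](C)([CH3:8])[Se@@:6](C)=[O:1]>>CN(C)C(=O)[C:9](C)=[CH2:8].C[Se:6][OH:1]`?

The step drawn here, read from left to right, is a selenoxide syn elimination.

Start with the list of changes. The H8-C8 bond breaks, and the C9-Se6 bond breaks. The H8-O1 bond forms, so H8 passes from carbon to oxygen. The C8-C9 bond rises to a double bond.

Now look at the reactant on the left, the one molecule of this step. C9 carries four groups and no hydrogen: the carbonyl carbon of the dimethylamide group, a methyl group that takes no part in the change, the methyl carbon C8, and Se6. C8 bears three hydrogens; H8 is one of them, and the other two stay where they are. Se6 carries three groups as drawn: C9, a methyl group of its own, and O1, with a double bond drawn from selenium to oxygen. The drawing also fixes a configuration at Se6. The labelled atoms and H8 therefore form a chain of five atoms: H8 on C8, C8 on C9, C9 on Se6, Se6 on O1. H8 stands at one end of that chain and O1 at the other, and the new bond joins those two ends. The dimethylamide group has no bond that changes: its carbonyl oxygen and its nitrogen, with two methyl groups, remain as drawn.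

Two molecules stand on the right. In `[CH2:8]=[C:9](C)C(=O)N(C)C` the new feature is the carbon-carbon double bond: C8 is now a methylene end, and C9 bears the methyl group and the dimethylamide group. In `C[Se:6][OH:1]` the new feature is the H8-O1 bond: Se6 bears its methyl group and O1 through single bonds, and O1 bears the former H8.

Barriers from the reactant at its lowest located minimum, in electronic energy, in the gas phase, on geometries optimised at B3LYP-D3(BJ)/def2-SVP.

At B3LYP-D3(BJ)/def2-SVP this step's barrier is 20.0 kcal/mol, at B3LYP-D3(BJ)/def2-TZVP 22.2 kcal/mol: a move by +2.2 kcal/mol.

The class's own record, 57 steps computed alike: a median move of +2.6 kcal/mol, eight of ten from +1.7 kcal/mol to +3.2 kcal/mol: this step lies inside that span.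

In eight of ten or more of these steps the class's median, added to the barrier at B3LYP-D3(BJ)/def2-SVP, gave the barrier at B3LYP-D3(BJ)/def2-TZVP to within 0.9 kcal/mol: on a next step of the class computed alike allow for that much.

On this step itself 20.0 kcal/mol with the median added gives 22.6 kcal/mol, 0.4 kcal/mol from the 22.2 kcal/mol at B3LYP-D3(BJ)/def2-TZVP: within that allowance; without the median added the miss is 2.2 kcal/mol; this step is itself among the 57 steps counted.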